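`O=[N+]([O-])c1cccc([C:4]#[CH:1])c1.C[S:5][OH:8]>>C[S@:5](/[CH:1]=[CH:4]/c1cccc([N+](=O)[O-])c1)=[O:8]`

`FC(F)(F)[C:4]#[CH:1].C[S:5][OH:8]>>C[S@@:5](/[CH:1]=[CH:4]/C(F)(F)F)=[O:8]`

The pair shown is made of two reactions of a single class: each time, from left to right as drawn, a syn addition of a sulfenic acid to an alkyne over five centres, giving the vinyl sulfoxide.

The single change between the two structures is the group on C4: a substituted phenyl ring in the 3-nitrophenyl member, a trifluoromethyl group in the trifluoromethyl member. On the left-hand side of each reaction stand two molecules: a terminal alkyne, with a hydrogen on C1 and the group on C4, and the sulfenic acid, with a methyl group on S5 and H8 on O8. On the right-hand side stands one molecule, the vinyl sulfoxide. In both members, two bonds are new on that side: C4-H8 forms and C1-S5 forms. O8-H8 breaks. The triple bond C4-C1 of the left-hand side is a double bond on the right-hand side, and the sulfur-oxygen bond, drawn single on the left, is drawn double on the right. On both sides the group is bonded directly to C4, an atom whose bonds change. In the trifluoromethyl member, that bond runs to the carbon carrying the three fluorines. In the 3-nitrophenyl member, it runs to a ring carbon, and the nitro group stands two ring bonds away from that carbon.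

Reactants and products keep the structures optimised at B3LYP-D3(BJ)/def2-SVP, where their harmonic frequencies are computed as well; a difference of 1.0 kcal/mol or less is too close to call; above that, the lower reaction energy is the more negative or less positive one; one definition serves both members: right-hand side less left-hand side, taken between the separate, relaxed molecules of the two sides; the level B3LYP-D3(BJ)/def2-SVP and the gas phase are common to the four reaction energies; a molecule's zero-point-corrected energy takes in, beside the electronic energy, the energy that its harmonic vibrations keep at absolute zero.

In electronic energy the 3-nitrophenyl member shows a reaction energy of -27.1 kcal/mol, the trifluoromethyl member one of -32.3 kcal/mol: a difference of 5.2 kcal/mol, and the trifluoromethyl member lies lower.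

Taken in the zero-point-corrected energy, the reaction energy is -24.3 kcal/mol in the 3-nitrophenyl member's case and -29.6 kcal/mol in the trifluoromethyl member's; the trifluoromethyl member's reaction energy is the lower of the two, by 5.3 kcal/mol.

The trifluoromethyl member's reaction energy less the 3-nitrophenyl member's equals the energy of an exchange on paper, in which the trifluoromethyl member's reaction runs forwards and the 3-nitrophenyl member's backwards.

The 3-nitrophenyl member's reaction energy shifts by +2.8 kcal/mol between electronic energy and the zero-point-corrected energy; the trifluoromethyl member's shifts by +2.7 kcal/mol; with its sign, the difference is -5.2 kcal/mol before and -5.3 kcal/mol after the change, 0.1 kcal/mol apart.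

Within the class (279 counted pairs from 200 reactions), signs aside, the median is 2.9 kcal/mol for a reaction energy's shift and 0.1 kcal/mol for a difference's change, and 0.2 kcal/mol bounds the change in eight pairs out of ten; of 191 pairs with a lower member in electronic energy, that member is still the lower in the zero-point-corrected energy in 188, the other one in none, and the call is too close in 3; the pairs counted for the class include this pair.

In the case of one more pair from this class, the difference in the zero-point-corrected energy can be put equal to the one in electronic energy, a rule that is off by 0.2 kcal/mol or less eight times out of ten; of the 191 ranked pairs the ranking survives in 188; for a single reaction energy the median shift is 2.9 kcal/mol: at least twice a difference's 0.1 kcal/mol; agreement between the two settings is counted; the accuracy of the harmonic treatment is a separate matter.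

Held against that rule, this pair's difference changes by 0.1 kcal/mol, within the rule's 0.2 kcal/mol; in electronic energy as in the zero-point-corrected energy, the lower reaction energy belongs to the trifluoromethyl member.

How often such an estimate holds was counted on some computed cases of the class; for further cases it may hold less often.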